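Look with me at which groups sit on or next to the reacting atoms in `C[C:9](=[CH:3][CH-:1][N+:2](c1cccc(C#N)c1)=[CH2:8])[CH3:6]>>C[C:9](/[CH:3]=[CH:1]\[N:2](c1cccc(C#N)c1)[CH3:8])=[CH2:6]`. On the left side, C6 is a methyl group bonded to C9, and H6 is one of its three hydrogens. C8 is a methylene end bonded to N2, and it carries two hydrogens.

As drawn, from left to right, this step is a [1,6] shift of hydrogen from a methyl group, cis to the dipole on the far carbon of the vinyl group, to the methylene end of a vinyl azomethine ylide, giving an N-methyl-1-aminodiene.

What is the reactant, then? It is `[CH2:8]=[N+:2]([CH-:1][CH:3]=[C:9](C)[CH3:6])c1cccc(C#N)c1`, an open chain running C9, C3, C1, N2, C8. C9 carries two methyl groups, C6 and an unlabelled one, and has a double bond to C3. C3 and C1 carry one hydrogen each. C1 bears the formal negative charge, N2 bears the formal positive charge, and N2 has a double bond to C8. What else sits on N2? A phenyl ring, with a cyano group meta to the nitrogen.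

And the product? It is `[CH2:6]=[C:9](C)/[CH:3]=[CH:1]\[N:2]([CH3:8])c1cccc(C#N)c1`, a neutral molecule with no formal charges. C8 is now a methyl group on N2, and C6 is a methylene end on C9. C9 still has its unlabelled methyl group. The drawing places C9 and N2 cis across C3-C1.

Which bonds are new, and which are gone? H6-C8 forms and H6-C6 breaks. C6-C9 rises to a double bond. C9-C3 drops to a single bond. C3-C1 rises to a double bond. N2-C8 drops to a single bond.

One set of geometries, optimised at B3LYP-D3(BJ)/def2-SVP, serves both levels; all energies are electronic energies in the gas phase; each reaction energy is taken between the reactant and the product, each at its lowest located minimum. This step's reaction energy is -26.1 kcal/mol at B3LYP-D3(BJ)/def2-SVP and -31.5 kcal/mol at ωB97M-V/def2-TZVP: the reaction energy shifts by -5.4 kcal/mol. Over 127 counted steps of this class, the median shift is -4.5 kcal/mol, with eight of ten between -5.7 kcal/mol and -3.3 kcal/mol; among those counted, this step lies inside that span. On a further step of the class, the estimate of the reaction energy at ωB97M-V/def2-TZVP is the value at B3LYP-D3(BJ)/def2-SVP less 4.5 kcal/mol; 1.2 kcal/mol is the margin, that span's farthest reach from its median; that margin is on the change of level alone. This step by the rule: -26.1 kcal/mol less 4.5 kcal/mol comes to -30.6 kcal/mol; at ωB97M-V/def2-TZVP the calculation gives -31.5 kcal/mol; the difference, 0.9 kcal/mol, is inside the margin; the rule aside, 5.4 kcal/mol separates the value at B3LYP-D3(BJ)/def2-SVP from the value at ωB97M-V/def2-TZVP.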